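Notes on one step. What the forecaster could see: the structures, the bonds that change, the level, the medium and what was asked. What it could not see: any number from the calculation.

The step as drawn: `COC(=O)C1=C(C(F)(F)F)[C@H:2]2[N:9]=[N:6][C@:3]1(C)[N:7]=[N:1]2>>COC(=O)c1c(C(F)(F)F)[cH:2][n:9][n:6][c:3]1C.[N:1]#[N:7]`. As drawn, from left to right, this step is a retro-Diels-Alder loss of dinitrogen from the bicyclic adduct of an azine and an alkyne.

Reading the left side: C2 carries a hydrogen and C3 carries the methyl group. Two azo bridges span these two carbons, N9 and N6 in one, N1 and N7 in the other. The third bridge is the alkene, with the trifluoromethyl group on the carbon next to C2 and the ester group on the carbon next to C3. The bonds that break are C3-N7 and N1-C2. That frees N1 and N7 as dinitrogen, while N9 and N6 stay in the frame. What remains on the right side is a six-membered aromatic ring.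

From these structures the forecaster reasoned that the driving force would be enormous. It expected the product side to gain an aromatic ring and a very stable diatomic. The forecaster judged that this should make the step one of the easiest fragmentations of its kind. The forecaster concluded that the barrier should be low and the transition state early. It expected both carbon-nitrogen bonds to be modestly stretched at that point. The forecaster reasoned that the two bonds would differ. It thought that the methyl group on quaternary C3 would stabilise positive character there and let C3-N7 lengthen more readily. It thought that the trifluoromethyl-bearing carbon next to C2 would withdraw electron density and hold N1-C2 back a little. The forecaster concluded that C3-N7 would end up stretched further than N1-C2.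

Now the calculation. For the energies, the level is ωB97M-V/def2-TZVP//B3LYP-D3(BJ)/def2-SVP in the gas phase, the energies are given in electronic energy and a barrier is counted from the minimum at the reactant end of the path, unless something else is named. In the calculation the step costs a 1.8 kcal/mol barrier above the minimum at the reactant end of the path, in electronic energy at ωB97M-V/def2-TZVP//B3LYP-D3(BJ)/def2-SVP in the gas phase. The blind forecast of 14.0 kcal/mol for the barrier in electronic energy above the minimum at the reactant end of the path at ωB97M-V/def2-TZVP//B3LYP-D3(BJ)/def2-SVP in the gas phase turned out 12.2 kcal/mol too high. For the whole step the computed figure is a reaction energy of -62.0 kcal/mol between the minima at the two ends of the path, in electronic energy at ωB97M-V/def2-TZVP//B3LYP-D3(BJ)/def2-SVP in the gas phase.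

Next, the geometry. Take the bond at C3: the path opens with a C3-N7 distance of 1.54 Å at the reactant end of the path and reaches a C3-N7 distance of 1.70 Å at the transition state. The forecast of 2.00 Å for C3-N7 turned out 0.30 Å too long. On the other side of the frame the path opens with an N1-C2 distance of 1.52 Å at the reactant end of the path and reaches an N1-C2 distance of 1.67 Å at the transition state. The forecast of 1.90 Å for N1-C2 turned out 0.23 Å too long.

Then the electrons. By bond order is meant the Wiberg bond order in the IAO basis, by charge the IAO charge, at B3LYP-D3(BJ)/def2-SVP. The bond order of C3-N7 at the transition state, 0.68, and that of N1-C2, 0.71, are about the same. Elsewhere in the frame stand C3-N6 with a bond order of 1.01 at the transition state, C2-N9 with a bond order of 1.02 and N9-N6 with a bond order of 1.85. The departing nitrogens have N7-N1 with a bond order of 2.21.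

How far have the bonds come? C3-N7 has covered 23% of the way to its product bond order, and N1-C2 has covered 22% of the way to its product bond order. C3-N7 and N1-C2 are about equally far along at the transition state. Along the path C3-N7 and N1-C2 change together, and along the path the bonds change in one stage. On average the two breaking bonds stand at 23% of their change in bond order at the transition state. As to the look of the saddle region, the blind forecast that the transition state would be early holds: this is an early transition state.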